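A: The forecaster saw the drawn reaction, the bonds that change, the level and the medium. It saw no number of the calculation. Drawn out, the step is `C#[C:6][O:1]/[N:7]=[CH:3]\C>>C#[C:6]/[N+:7]([O-:1])=[CH:3]/C`.

B: What can anyone read off that drawing?

A: In the reactant the alkyne carbon C6 sits on O1, and O1 sits on N7, which is double-bonded to C3. In the product C6 sits on N7. N7 is formally positive there and O1 formally negative, still attached to N7. So N7-C6 forms and O1-C6 breaks, while the alkyne stays intact as drawn.

B: And what picture of the transition state came from those structures?

A: The forecaster pictured a three-membered ring of C6, O1 and N7, with C6 bridging the other two. It reasoned that the lone pair on N7 would attack C6.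

B: How did that lead to a height for the barrier?

A: The forecaster reasoned that the small ring and the two partial bonds to C6 would cost energy. It expected the orbital match of the alkynyl carbon to win some of that back.

B: And the shape of the saddle point?

A: Breaking and forming on one carbon, with similar partners, should give a nearly symmetric arrangement. That would place the transition state central along the path. The forecaster expected N7-C6 to be a bit longer than O1-C6.

B: Now the calculation. How high is the climb?

A: Barriers are counted from the minimum at the reactant end of the path; unless something else is named they are given in electronic energy, in the gas phase, at B3LYP-D3(BJ)/def2-SVP. For this shift the calculation gives a 58.5 kcal/mol barrier in electronic energy above the minimum at the reactant end of the path at B3LYP-D3(BJ)/def2-SVP in the gas phase. The blind forecast of 34.0 kcal/mol for the barrier in electronic energy above the minimum at the reactant end of the path at B3LYP-D3(BJ)/def2-SVP in the gas phase came out 24.5 kcal/mol too low.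

B: And the two ends of the path?

A: The step carries a 6.4 kcal/mol reaction energy in electronic energy between the minima at the two ends of the path at B3LYP-D3(BJ)/def2-SVP in the gas phase.

B: Take the new bond next. What are its lengths?

A: The path runs to N7-C6 at 1.39 Å at the product end of the path, and the optimised saddle point has N7-C6 at 1.52 Å at the transition state. The forecast of 1.90 Å for N7-C6 came out 0.38 Å too long.

B: And the bond that breaks?

A: It starts from O1-C6 at 1.30 Å at the reactant end of the path, and the saddle point has O1-C6 at 1.46 Å at the transition state. The forecast of 1.80 Å for O1-C6 came out 0.34 Å too long.

B: Where does the charge sit on the two atoms that share the nitrogen-oxygen link?

A: By bond order is meant the Wiberg bond order in the IAO basis, by charge the IAO charge. The nitrogen goes from a charge of -0.10 e on N7 at the reactant end of the path to a charge of 0.12 e on N7 at the transition state. The oxygen goes from a charge of -0.22 e on O1 at the reactant end of the path to a charge of -0.30 e on O1 at the transition state.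

B: What do the bond orders look like at the saddle point?

A: The two bonds on C6 show N7-C6 with a bond order of 0.67 and O1-C6 with a bond order of 0.73. The other two bonds on the list show O1-N7 with a bond order of 1.03 and C3-N7 with a bond order of 1.77.

B: How far has each bond on C6 come, then?

A: N7-C6 stands at 65% of its change in bond order, and O1-C6 stands at 38% of its change in bond order. On average the two forming and breaking bonds stand at 51% of their change in bond order. Along the path the bonds change in one stage.

B: So where on the path does the saddle point stand?

A: The blind forecast that the transition state would be central holds: the transition state is central.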